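`O=[c:4]1[o:5][c:6](-c2cccc(-c3cccnc3)c2)[n:2][s:9]1`

Two bonds have to break, C6-O5 and S9-C4, in the reaction as drawn: `O=[c:4]1[o:5][c:6](-c2cccc(-c3cccnc3)c2)[n:2][s:9]1>>O=[C:4]=[O:5].c1cncc(-c2cccc([C:6]#[N+:2][S-:9])c2)c1`. The step drawn here, read from left to right, is a loss of carbon dioxide from a 1,3,4-oxathiazol-2-one to a nitrile sulfide.

The reactant, `O=[c:4]1[o:5][c:6](-c2cccc(-c3cccnc3)c2)[n:2][s:9]1`, is a five-membered ring of one sulfur, one nitrogen, one oxygen and two carbons. C4 stands between O5 and S9 and carries a carbonyl oxygen. C6 stands between O5 and N2 and carries the aryl group, a benzene ring with a pyridine ring at the position meta to C6. That pyridine ring is joined through a carbon with one ring carbon between the link and the ring nitrogen. Neither C4 nor C6 bears a hydrogen.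

Cutting C6-O5 and S9-C4 divides the ring into two fragments, one holding C4 and O5, the other holding C6, N2 and S9. The first fragment, with its carbonyl oxygen, is the small product, `O=[C:4]=[O:5]`, and there C4-O5 rises to a double bond. The second fragment, with the whole aryl group, is the nitrile sulfide, `[S-:9][N+:2]#[C:6]c1cccc(-c2cccnc2)c1`. In that molecule, C6-N2 is drawn as a triple bond, N2 carries a formal positive charge and S9 carries a formal negative charge. S9 is the end atom of the chain, with N2 as its one bonded neighbour. No new bond joins two atoms that stand apart in the reactant.

All energies are electronic energies in the gas phase; one set of geometries, optimised at B3LYP-D3(BJ)/def2-SVP, serves both levels; each reaction energy is taken between the separate, relaxed molecules of the two sides. This step's reaction energy is 9.9 kcal/mol at B3LYP/def2-SVP and 14.8 kcal/mol at B3LYP-D3(BJ)/def2-SVP; that is a shift of +4.9 kcal/mol. In this class, with 261 steps counted, the same change of level shifts the reaction energy by +4.8 kcal/mol in the median, by +4.5 kcal/mol to +5.3 kcal/mol in eight of ten; this step, one of those counted, lies inside that span. With a further step of this class in hand, its reaction energy at B3LYP/def2-SVP plus 4.8 kcal/mol stands for the one at B3LYP-D3(BJ)/def2-SVP, usually to within 0.5 kcal/mol (how far that span reaches from its median); it is the shift's spread that the margin measures: how near either level comes to the true value is another matter. Applied to this step, the rule turns 9.9 kcal/mol into 14.7 kcal/mol (plus 4.8 kcal/mol); the calculation at B3LYP-D3(BJ)/def2-SVP has 14.8 kcal/mol, 0.1 kcal/mol away, inside the margin.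

How often such an estimate holds was counted on some computed cases of the class; for further cases it may hold less often.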